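`C/[CH:1]=[CH:8]/[CH:5]=[CH:2]/C#N.N#C[CH:4]=[CH2:6]`

Question: in the cycloaddition of a substituted diene with `C=CC#N`, what does exchanging the cyano group on C2 for a chloro group do to the barrier and to the transition state?

How high is the barrier in each case, and where at the reacting atoms does the exchange leave a trace? The two reactions are read off the drawn structures. The cyano member is `C/[CH:1]=[CH:8]/[CH:5]=[CH:2]/C#N.N#C[CH:4]=[CH2:6]>>C[C@H:1]1[CH:8]=[CH:5][C@@H:2](C#N)[CH2:6][C@@H:4]1C#N`. The chloro member is `C/[CH:1]=[CH:8]/[CH:5]=[CH:2]/Cl.N#C[CH:4]=[CH2:6]>>C[C@@H:1]1[CH:8]=[CH:5][C@H:2](Cl)[CH2:6][C@H:4]1C#N`. In both, the diene carries a methyl group on C1, and the alkene carries its own cyano group on C4. The varied group sits directly on C2, an atom that receives a new bond. Two bonds form, C1-C4 and C2-C6. C8-C5 rises to a double bond. C1-C8, C5-C2 and C4-C6 each drop to a single bond. The reacting atoms form a ring of six atoms at the transition state, and the shape is exo for both members.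

For the energies, the level is ωB97M-V/def2-TZVP//B3LYP-D3(BJ)/def2-SVP in the gas phase and the energies are given in electronic energy, unless something else is named; a barrier is counted from the separated molecules. On the barrier, going from the cyano member to the chloro member lowers the barrier in electronic energy above the separated molecules at ωB97M-V/def2-TZVP//B3LYP-D3(BJ)/def2-SVP in the gas phase by 1.3 kcal/mol, from 19.5 kcal/mol to 18.2 kcal/mol.

Now the transition states. Before any bond or charge is discussed, the bond orders are of Wiberg's kind, in the IAO basis and the charges are IAO charges, at B3LYP-D3(BJ)/def2-SVP. How far along the path does each saddle point lie? According to the optimised structures, the transition state is early in both members. The varied group stands on C2. The bond to ask about next is C2-C6, then its partner C1-C4, and then the charges on the atoms at their ends. In the computed values, the two members are about the same in the share of its change in bond order that C1-C4 has made, the share of its change in bond order that C2-C6 has made, the charge on C1, the charge on C4 and the charge on C6, all at the transition state. That leaves C2 itself, the carbon that bears the varied group. What charge does it carry in each member? Here the charge on C2 at the transition state of the chloro member, -0.12 e, is more positive than that at the transition state of the cyano member, -0.16 e.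

Where does the step end for each member? For the products, the reaction energy in electronic energy between the separate, relaxed molecules of the two sides at ωB97M-V/def2-TZVP//B3LYP-D3(BJ)/def2-SVP in the gas phase for the cyano member, -42.6 kcal/mol, is higher than that for the chloro member, -46.2 kcal/mol.

What do the barriers look like when taken at the method used for the geometries? There, the barrier in electronic energy above the separated molecules at B3LYP-D3(BJ)/def2-SVP in the gas phase for the chloro member, 11.7 kcal/mol, is lower than that for the cyano member, 13.9 kcal/mol.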